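Faced with `C[C:2](=[CH2:3])[O:4][CH2:7][C:9]#[C:5]c1cccc(F)c1>>C[C:2]([CH2:3][C:5](c1cccc(F)c1)=[C:9]=[CH2:7])=[O:4]`, a forecaster would look at once for a cyclic array of atoms. As drawn, from left to right, this step is a propargyl Claisen-type [3,3]-sigmatropic rearrangement to an allene.

In the reactant, C2 bears a methyl group, is double-bonded to C3 and is singly bonded to O4. O4 is joined to the methylene carbon C7, C7 to C9, and C9 is triple-bonded to C5, which carries a phenyl ring with fluorine in the meta position. In the product, C3-C5 is a new bond and O4-C7 is lost. C2-O4 rises to a double bond and C3-C2 drops to a single bond. C7-C9 gains double-bond character and C9-C5 goes from a triple to a double bond, so C5, C9 and C7 make up the allene. C3 is now a methylene group between the ketone carbon C2 and C5. These changes touch six atoms: C3, C2, O4, C7, C9 and C5.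

The forecaster reasoned that nothing would ionize and that no intermediate should appear. It pictured a closed loop of these six atoms in which C3-C5 would form as O4-C7 broke. The linear alkyne should force that loop to be flatter than an all-alkene version, and that should cost energy. The methyl group on C2 should stabilise the growing carbonyl character at O4 and should make O4-C7 somewhat easier to break. The fluorophenyl ring on C5 should conjugate with the alkyne and should lower the barrier modestly. The forecaster expected the carbon-oxygen bond to cleave a bit ahead of carbon-carbon formation because the oxygen lone pairs should stabilise the separating fragment. It inferred a distance for each of the two bonds from that picture. It also expected a transition state roughly midway between reactant and product. The forecaster concluded that a figure for the barrier should come from the balance of the two substituents against the alkyne.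

Now the calculation. The setting, unless another is named: free energy (low modes after Grimme, 1 M), ωB97M-V/def2-TZVP//B3LYP-D3(BJ)/def2-SVP, the gas phase, with a barrier measured from the reactant at its lowest located minimum. The path runs in one stage. Across the whole step lies a reaction energy of -23.6 kcal/mol at ωB97M-V/def2-TZVP//B3LYP-D3(BJ)/def2-SVP in the gas phase, in free energy (low modes after Grimme, 1 M), between the reactant and the product, each at its lowest located minimum.

What does a continuum medium do to the climb? The barrier, counted from the reactant at its lowest located minimum, moves by 0.4 kcal/mol on the way from the gas phase into a conductor-like polarizable continuum model of acetonitrile, at B3LYP-D3(BJ)/def2-SVP, in electronic energy: the two values count as about the same. The barrier, counted from the reactant at its lowest located minimum, moves by 0.2 kcal/mol on the way from the gas phase into a conductor-like polarizable continuum model of toluene, at B3LYP-D3(BJ)/def2-SVP, in electronic energy: the two values count as about the same.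

How high is the climb itself? Across the functionals, the barrier in free energy (low modes after Grimme, 1 M) above the reactant at its lowest located minimum in the gas phase, always with the saddle point and the minima on both sides as optimised at B3LYP-D3(BJ)/def2-SVP, comes to 27.1 kcal/mol at B3LYP-D3(BJ)/def2-SVP, 29.1 kcal/mol at B3LYP/6-31G(d), 32.2 kcal/mol at M06-2X/6-31G(d), 33.3 kcal/mol at ωB97X-D/def2-SVP and 31.9 kcal/mol at ωB97M-V/def2-TZVP. The blind forecast of 29.0 kcal/mol for the barrier in free energy (low modes after Grimme, 1 M) above the reactant at its lowest located minimum at ωB97M-V/def2-TZVP//B3LYP-D3(BJ)/def2-SVP in the gas phase turned out 2.9 kcal/mol too low.

The geometry comes next, beginning with the closing bond. For this bond the calculation has C3-C5 at 1.52 Å at the product end of the path and C3-C5 at 2.22 Å at the transition state. The forecast of 2.30 Å for C3-C5 turned out 0.08 Å too long, which counts as a hit.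

The breaking bond runs from O4-C7 at 1.42 Å at the reactant end of the path to O4-C7 at 1.83 Å at the transition state. The forecast of 1.95 Å for O4-C7 turned out 0.12 Å too long, which counts as a hit.

Lengths alone leave open how the electrons are shared out over the loop. By bond order is meant the Wiberg bond order in the IAO basis, by charge the IAO charge, at B3LYP-D3(BJ)/def2-SVP. The two drawn bonds show C3-C5 with a bond order of 0.32 at the transition state and O4-C7 with a bond order of 0.49. Around C2 stand C2-O4 with a bond order of 1.34 and C3-C2 with a bond order of 1.48. Around C9 stand C7-C9 with a bond order of 1.39 and C9-C5 with a bond order of 2.33.

What do the atoms at the ends of the two drawn bonds carry? At the closing bond the calculation places -0.36 e on C3 at the reactant end of the path and -0.32 e on C3 at the transition state. Its partner atom has -0.04 e on C5 at the reactant end of the path and -0.01 e on C5 at the transition state. At the breaking bond the oxygen has -0.34 e on O4 at the reactant end of the path and -0.41 e on O4 at the transition state. The methylene carbon has -0.05 e on C7 at the reactant end of the path and -0.13 e on C7 at the transition state.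

How far have the two bonds come at the saddle point? C3-C5 has made 33% of its change in bond order, and O4-C7 has made 48% of its change in bond order. On average the two forming and breaking bonds stand at 40% of their change in bond order. The blind forecast that the transition state would be central holds: this is a central transition state.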